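The forecaster could see the drawn structures, the bonds that change, the level and the medium. It could see no number from the calculation. I write the reaction down: `CSc1cc(ccc1)Nc1nc(ns1)C[C@@H:6]([O:1][C:4](=[O:2])C)[CH3:5]>>n1c(snc1C[CH:6]=[CH2:5])Nc1cccc(SC)c1.C[C:4]([OH:2])=[O:1]`.

The drawing shows a loss of acetic acid from an acetate.

I read the labels. C6 carries O1 of the acetate group. C5 is the methyl carbon on C6, and it bears H5. O2 is the carbonyl oxygen on C4. Two bonds break, C6-O1 and C5-H5. One bond forms, O2-H5. In the products C6-C5 has risen to a double bond, O1-C4 has risen to a double bond, and C4-O2 has dropped to a single bond.

Now the forecaster's reasoning. It reasoned that the step would get no help in the gas phase, with no catalyst and no charged partner. It expected C6-O1 to stretch well ahead of the hydrogen transfer. C6 should then carry partial positive charge, and the acetate unit should carry partial negative charge. The forecaster thought that a secondary carbon at C6 would stabilize this charge and lower the barrier. It judged the ring-bearing substituent on C6 to be electron-withdrawing, so that substituent should offset part of the gain. It expected no help from the unactivated methyl carbon C5. The distant arylamino and methylthio groups should hardly matter. The forecaster concluded that these points would give a barrier typical of secondary alkyl acetates.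

For the lengths, the forecaster pictured a bent transfer of H5 between C5 and O2. It reasoned that the hydrogen transfer would be only moderately advanced, since the carbon-oxygen cleavage would lead. It also expected the basic oxygen O2 to pull H5 substantially. Both C5-H5 and O2-H5 should be stretched far from their normal values.

I turn to the calculation.

The source of coordinates and energies is OrbMol v2, which is a neural network potential. The potential was built to copy ωB97M-V in def2-TZVPD. Electronic energies were corrected by a small network trained on related steps at the potential's target DFT level.

The zero is the minimum at the start of the path, with gas-phase electronic energy.

How high is the step? The calculation returns an activation barrier of 51.0 kcal/mol. The blind forecast of 47.0 kcal/mol for the barrier lies 4.0 kcal/mol under the calculated value. The path was traced from one starting conformer.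

The step as drawn has an energy change of 11.1 kcal/mol, from one end of the path to the other, the products staying together as one complex.

Next I look at the bonds. Here GFN2-xTB gave the bond orders, of Wiberg's kind. I take the carbon-oxygen bond that breaks. The reactant has C6-O1 of length 1.45 Å at the start of the path. The transition state shows C6-O1 at 2.04 Å at the saddle point and a bond order of 0.28 for C6-O1. Three further bonds carry a bond order of 1.40 for C4-O2, a bond order of 1.50 for O1-C4 and a bond order of 1.41 for C6-C5.

Now the hydrogen, on its carbon side. The reactant has C5-H5 at 1.09 Å in the path's first minimum. The transition state shows a bond order of 0.46 for C5-H5 at the saddle point and C5-H5 at 1.31 Å in the transition structure. The forecast of 1.32 Å for C5-H5 is 0.01 Å longer than the calculated value.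

Last, the oxygen side. The product acid has an O2-H5 separation of 0.98 Å at the path's end. The transition state shows a bond order of 0.35 for O2-H5 at the transition state and O2-H5 at 1.32 Å at the saddle. The forecast of 1.30 Å for O2-H5 is 0.02 Å shorter than the calculated value. Electronic energies hold no zero-point energy, while a hydrogen moves in this step. Not drawn is a hydrogen bond at the end, from the former H5 to a ring nitrogen.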